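`Fc1ccc([C:6]#[N+:4][CH2-:7])cc1.CS[C:3]#[CH:1]>>CS[C:3]1=[CH:1][C:6](c2ccc(F)cc2)=[N:4][CH2:7]1`

`Fc1ccc([C:6]#[N+:4][CH2-:7])cc1.CC[C:3]#[CH:1]>>CC[C:3]1=[CH:1][C:6](c2ccc(F)cc2)=[N:4][CH2:7]1`

As drawn, from left to right, either reaction is a 1,3-dipolar cycloaddition of a nitrile ylide to an alkyne.

The single change between the two structures is the group on C3 of the alkyne: the methylthio member has a methyl group bound to C3 through sulfur, and the ethyl member has an ethyl group bound to C3 through carbon. C3 is itself a reacting atom, one that gains a bond. The nitrile ylide is the same molecule in both reactions. Its C6 bears a para-fluorophenyl ring and is triply bonded to the formally positive N4, which also holds the formally negative methylene carbon C7. Each alkyne is terminal, with a hydrogen on C1. Two bonds form in each reaction: C6-C1 joins the aryl-bearing carbon of the ylide to the terminal alkyne carbon, and C7-C3 joins the methylene end to the substituted alkyne carbon. No bond breaks as drawn. C1-C3, triple in the alkyne, is drawn as a double bond in the product, and the carbon-nitrogen triple bond of the ylide is drawn as a double bond. Each product is a five-membered ring containing one nitrogen atom and one methylene unit, with two double bonds in the ring.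

The zero of both barriers is the separated molecules; no lower barrier is named where the two lie within 1.0 kcal/mol; the barriers are given in electronic energy, all of them at B3LYP-D3(BJ)/def2-SVP; the geometries come from the gas phase for both media.

For the methylthio member the barrier in the gas phase is 2.3 kcal/mol, for the ethyl member it is 7.1 kcal/mol, a gap of 4.8 kcal/mol with the methylthio member as the lower.

The methylthio member comes to a barrier of 2.8 kcal/mol in a conductor-like polarizable continuum model of toluene, the ethyl member to one of 7.9 kcal/mol; the gap is 5.1 kcal/mol, and the lower barrier is the methylthio member's.

The change from the gas phase to the conductor-like model of toluene moves the methylthio member's barrier by +0.5 kcal/mol and the ethyl member's by +0.8 kcal/mol; the ethyl member's barrier less the methylthio member's makes a gap of +4.8 kcal/mol before the change and of +5.1 kcal/mol after, a move of 0.3 kcal/mol.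

For the 242 pairs counted in this class, which 245 reactions make up, by size, the median move is 1.0 kcal/mol for a barrier and 0.2 kcal/mol for a gap, and eight gaps of ten move by 0.5 kcal/mol or less; where the gap is called in the gas phase, in 167 pairs, the order holds in the conductor-like model of toluene in 159, turns in none and is too close to call in 8; the class's count takes in this pair too.

As for a further pair of this class, take the gap in the gas phase as the estimate of the gap in the conductor-like model of toluene, usually to within 0.5 kcal/mol; a single barrier is another matter: its median move, 1.0 kcal/mol, is at least twice the gap's, 0.2 kcal/mol; the 0.5 kcal/mol comes from the spread of the gaps' moves and says nothing of the error of the continuum model.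

For this pair the gap's move is 0.3 kcal/mol: within the 0.5 kcal/mol that covers eight cases of ten; and the order stands: the lower barrier is the methylthio member's in the gas phase and in the conductor-like model of toluene.

How often such an estimate holds was counted on some computed cases of the class; for further cases it may hold less often.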